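Two bonds have to break in `CC(C)C[C:5]1=[CH:1][CH2:9][S:4](=O)(=O)[C@H:6]1C>>CC(C)C/[C:5]([CH:1]=[CH2:9])=[CH:6]/C.O=[S:4]=O`: C9-S4 and C6-S4. Now look at the carbons left behind: C9-C1 rises to a double bond, C5-C6 rises to a double bond, and C1-C5 drops to a single bond. The ring on the left has five atoms, one of them a sulfur bearing two oxygens, and the isobutyl group and the methyl group stay on the carbon chain. The sulfur leaves with its two oxygens as `O=S=O`, and the four carbons C9, C1, C5 and C6 remain as the backbone of `C=C/C(=C\C)CC(C)C`. The step drawn here, read from left to right, is a cheletropic loss of sulfur dioxide from a 3-sulfolene to a diene.

Three questions are open. How high is the barrier? What happens to that number as you change the kind of energy? And from where is it counted? Let us settle the ground rules: in what comes, energies are given in electronic energy at ωB97M-V/def2-TZVP//B3LYP-D3(BJ)/def2-SVP in the gas phase, unless something else is named, and a barrier is counted from the reactant at its lowest located minimum.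

So how high is it? The calculation has a barrier in electronic energy above the reactant at its lowest located minimum at ωB97M-V/def2-TZVP//B3LYP-D3(BJ)/def2-SVP in the gas phase that comes to 37.4 kcal/mol. What becomes of the barrier once you leave the bare electronic energy? Next in line comes a barrier in electronic energy with zero-point energy above the reactant at its lowest located minimum at ωB97M-V/def2-TZVP//B3LYP-D3(BJ)/def2-SVP in the gas phase that comes to 34.8 kcal/mol. The rung after it holds a barrier in enthalpy above the reactant at its lowest located minimum at ωB97M-V/def2-TZVP//B3LYP-D3(BJ)/def2-SVP in the gas phase that comes to 35.4 kcal/mol.

What is a free energy of activation? It is the difference between the transition state and the reactant in its standard state, and it is the quantity that goes into the rate constant. The harmonic treatment brings a barrier in free energy (harmonic, 1 atm) above the reactant at its lowest located minimum at ωB97M-V/def2-TZVP//B3LYP-D3(BJ)/def2-SVP in the gas phase that comes to 33.6 kcal/mol. Taken as a shift, going from electronic energy to free energy (harmonic, 1 atm) at B3LYP-D3(BJ)/def2-SVP in the gas phase lowers the barrier, counted from the reactant at its lowest located minimum, by 3.7 kcal/mol. Now treat the low modes after Grimme, and you reach a barrier in free energy (low modes after Grimme, 1 atm) above the reactant at its lowest located minimum at ωB97M-V/def2-TZVP//B3LYP-D3(BJ)/def2-SVP in the gas phase that comes to 33.9 kcal/mol. Does the standard state move anything? Switch it, and the harmonic treatment shows a barrier in free energy (harmonic, 1 M) above the reactant at its lowest located minimum at ωB97M-V/def2-TZVP//B3LYP-D3(BJ)/def2-SVP in the gas phase that comes to 33.6 kcal/mol. The Grimme treatment shows a barrier in free energy (low modes after Grimme, 1 M) above the reactant at its lowest located minimum at ωB97M-V/def2-TZVP//B3LYP-D3(BJ)/def2-SVP in the gas phase that comes to 33.9 kcal/mol.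

From where do you count? The left side holds one molecule, so the question of separated partners falls away. Look at the minimum that the path itself starts from, which is a starting point of its own. Here the calculation has a barrier in electronic energy above the minimum at the reactant end of the path at ωB97M-V/def2-TZVP//B3LYP-D3(BJ)/def2-SVP in the gas phase that comes to 37.3 kcal/mol.

And where does the step lead? The path has a reaction energy of 2.6 kcal/mol in electronic energy between the minima at the two ends of the path at B3LYP-D3(BJ)/def2-SVP in the gas phase. The step has a reaction energy of 15.5 kcal/mol in electronic energy between the minima at the two ends of the path at ωB97M-V/def2-TZVP//B3LYP-D3(BJ)/def2-SVP in the gas phase.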